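In `C[Si](C)(C)Cc1cnc[c:3]([N:5]=[N+:4]=[N-:7])[n:9]1` the azide group is bonded through N5 to the ring carbon C3, and the ring nitrogen N9 stands directly next to C3. The six-membered ring holds two nitrogen atoms, and the carbon on the other side of N9 carries the trimethylsilylmethyl group. The step as drawn is `C[Si](C)(C)Cc1cnc[c:3]([N:5]=[N+:4]=[N-:7])[n:9]1>>C[Si](C)(C)Cc1cnc[c:3]2[n:5][n:4][n:7][n:9]12`. As drawn, from left to right, this step is an azide-tetrazole ring closure. N9-N7 is the new bond, between the end atom of the azide group and the ring nitrogen. C3-N5 gains double-bond character. The product carries a five-membered ring fused to the six-membered one.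

The saddle point and the minima on both sides were optimised at B3LYP-D3(BJ)/def2-SVP, and every other level here is a single point on those structures. How high is the barrier of this step? How far does the number differ from level to level, and what becomes of the reaction energy?

Unless something else is named, an energy here is an electronic energy at B3LYP-D3(BJ)/def2-SVP in the gas phase and a barrier is counted from the reactant at its lowest located minimum. On the optimised structures the calculation gives a 20.1 kcal/mol barrier above the reactant at its lowest located minimum, in electronic energy at B3LYP-D3(BJ)/def2-SVP in the gas phase. A single point on them yields a 21.2 kcal/mol barrier above the reactant at its lowest located minimum, in electronic energy at B3LYP/def2-SVP//B3LYP-D3(BJ)/def2-SVP in the gas phase. A further single point returns a 20.3 kcal/mol barrier above the reactant at its lowest located minimum, in electronic energy at PBE0-D3(BJ)/def2-SVP//B3LYP-D3(BJ)/def2-SVP in the gas phase. Next stands a 21.7 kcal/mol barrier above the reactant at its lowest located minimum, in electronic energy at ωB97X-D/def2-SVP//B3LYP-D3(BJ)/def2-SVP in the gas phase. Then comes a 20.7 kcal/mol barrier above the reactant at its lowest located minimum, in electronic energy at M06-2X/6-31G(d)//B3LYP-D3(BJ)/def2-SVP in the gas phase. The last single point yields a 23.0 kcal/mol barrier above the reactant at its lowest located minimum, in electronic energy at M06-2X/def2-TZVP//B3LYP-D3(BJ)/def2-SVP in the gas phase.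

Now the reaction energy, from the reactant to the product. The optimised structures come out with a 0.3 kcal/mol reaction energy between the reactant and the product, each at its lowest located minimum, in electronic energy at B3LYP-D3(BJ)/def2-SVP in the gas phase. A single point on them yields a 1.9 kcal/mol reaction energy between the reactant and the product, each at its lowest located minimum, in electronic energy at B3LYP/def2-SVP//B3LYP-D3(BJ)/def2-SVP in the gas phase. A further single point returns a -4.0 kcal/mol reaction energy between the reactant and the product, each at its lowest located minimum, in electronic energy at PBE0-D3(BJ)/def2-SVP//B3LYP-D3(BJ)/def2-SVP in the gas phase. Next stands a -3.7 kcal/mol reaction energy between the reactant and the product, each at its lowest located minimum, in electronic energy at ωB97X-D/def2-SVP//B3LYP-D3(BJ)/def2-SVP in the gas phase. Then comes a -6.3 kcal/mol reaction energy between the reactant and the product, each at its lowest located minimum, in electronic energy at M06-2X/6-31G(d)//B3LYP-D3(BJ)/def2-SVP in the gas phase. The last single point yields a -3.3 kcal/mol reaction energy between the reactant and the product, each at its lowest located minimum, in electronic energy at M06-2X/def2-TZVP//B3LYP-D3(BJ)/def2-SVP in the gas phase.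

How far does each barrier lie from the value at the level of the geometry? Taking the levels in the same order, from B3LYP-D3(BJ)/def2-SVP to B3LYP/def2-SVP//B3LYP-D3(BJ)/def2-SVP the barrier, counted from the reactant at its lowest located minimum, rises by 1.1 kcal/mol; both barriers are in electronic energy in the gas phase. Next, from B3LYP-D3(BJ)/def2-SVP to PBE0-D3(BJ)/def2-SVP//B3LYP-D3(BJ)/def2-SVP the barrier, counted from the reactant at its lowest located minimum, moves by 0.2 kcal/mol: the two values count as about the same; both barriers are in electronic energy in the gas phase. For the following single point, from B3LYP-D3(BJ)/def2-SVP to ωB97X-D/def2-SVP//B3LYP-D3(BJ)/def2-SVP the barrier, counted from the reactant at its lowest located minimum, rises by 1.6 kcal/mol; both barriers are in electronic energy in the gas phase. Then, from B3LYP-D3(BJ)/def2-SVP to M06-2X/6-31G(d)//B3LYP-D3(BJ)/def2-SVP the barrier, counted from the reactant at its lowest located minimum, moves by 0.6 kcal/mol: the two values count as about the same; both barriers are in electronic energy in the gas phase. Finally, from B3LYP-D3(BJ)/def2-SVP to M06-2X/def2-TZVP//B3LYP-D3(BJ)/def2-SVP the barrier, counted from the reactant at its lowest located minimum, rises by 2.9 kcal/mol; both barriers are in electronic energy in the gas phase.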